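The forecaster had the drawn structures, the bonds that change, the level and the medium, and it had no number of the calculation. The step on the page is `CN[C:8]1([OH:3])C[CH2:7]1.[NH:4]=[CH2:6]>>CN[C:8](C[CH2:7][CH2:6][NH2:4])=[O:3]`. Partner A is `CN[C:8]1([OH:3])C[CH2:7]1`, which bears H3, O3, C7 and C8, and partner B is `[CH2:6]=[NH:4]`, which bears N4 and C6. Partner A carries a three-membered carbon ring, and C8 in that ring bears both the hydroxyl group and a methylamino group. Partner B has C6 doubly bonded to N4. In the product the ring is gone, and an open chain runs from an amide carbonyl at C8 to a primary amine at N4. C6-C7 and N4-H3 form, and C7-C8 and O3-H3 break.

What could be expected from this alone? The forecaster pictured a cyclic shift through O3, H3, N4, C6, C7 and C8. The forecaster reasoned that opening the ring and building an amide at C8 would give a large driving force. It concluded that the transition state should therefore be early. The forecaster expected H3 to stay mostly on O3, and N4 should still stand clear of its final distance to H3. The forecaster judged that N4 would be a decent base for H3. The forecaster reasoned that the driving force should keep the barrier down.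

Which way do the frontier orbitals open? Partner A offers the HOMO of partner A at -6.1 eV at B3LYP-D3(BJ)/def2-SVP, and partner B offers the LUMO of partner B at -0.4 eV at B3LYP-D3(BJ)/def2-SVP. The gap from the HOMO of partner A to the LUMO of partner B at B3LYP-D3(BJ)/def2-SVP, 5.7 eV, is smaller than the gap from the HOMO of partner B to the LUMO of partner A at B3LYP-D3(BJ)/def2-SVP, 8.6 eV.

How high is the climb? Unless something else is named, an energy here is an electronic energy at ωB97M-V/def2-TZVP on geometries from B3LYP-D3(BJ)/def2-SVP in the gas phase, and a barrier is counted from the complex of the two partners. The whole step comes to a -56.1 kcal/mol reaction energy in electronic energy between the minima at the two ends of the path at ωB97M-V/def2-TZVP//B3LYP-D3(BJ)/def2-SVP in the gas phase. The climb comes next: on the geometries optimised at B3LYP-D3(BJ)/def2-SVP, the saddle point's and those of the minima on both sides, the barrier in electronic energy above the complex of the two partners in the gas phase comes to 19.3 kcal/mol at B3LYP-D3(BJ)/def2-SVP, 25.8 kcal/mol at M06-2X/def2-TZVP and 26.3 kcal/mol at ωB97M-V/def2-TZVP. The blind forecast of 22.0 kcal/mol for the barrier in electronic energy above the complex of the two partners at ωB97M-V/def2-TZVP//B3LYP-D3(BJ)/def2-SVP in the gas phase came out 4.3 kcal/mol too low.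

What does each partner pay on the way to the saddle point? The electronic distortion energy of partner B at B3LYP-D3(BJ)/def2-SVP in the gas phase, 3.4 kcal/mol, is smaller than that of partner A, 39.8 kcal/mol. Against that cost stands an electronic interaction energy of -29.0 kcal/mol between the two distorted partners at the transition state at B3LYP-D3(BJ)/def2-SVP in the gas phase.

Where does H3 stand? The structure in question is a saddle point with a single imaginary frequency of 573i cm-1. Take O3-H3: the path starts from O3-H3 at 0.98 Å at the reactant end of the path, and the saddle point has O3-H3 at 1.09 Å at the transition state. The forecast of 1.10 Å for O3-H3 came out 0.01 Å too long, which counts as a hit. Now the nitrogen side of H3: the path ends with N4-H3 at 1.02 Å at the product end of the path, and the saddle point has N4-H3 at 1.44 Å at the transition state. The forecast of 1.42 Å for N4-H3 came out 0.02 Å too short, which counts as a hit.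

What moves as the saddle point is crossed? Of the stretching of the four forming and breaking bonds in the imaginary mode, N4-H3 makes up 51%, and of the stretching of the four forming and breaking bonds in the imaginary mode, O3-H3 makes up 23%. Along the path O3-H3 and N4-H3 change together.

How far has each bond come? The bond orders are of Wiberg's kind, in the IAO basis and the charges are IAO charges, at B3LYP-D3(BJ)/def2-SVP. On the forming side, the bond order of C6-C7 at the transition state, 0.28, and that of N4-H3, 0.32, are about the same. On the breaking side, the bond order of O3-H3 at the transition state, 0.56, is larger than that of C7-C8, 0.45. Between the other atoms of the ring, the calculation has a C8-O3 bond order of 1.21 at the transition state and a C6-N4 bond order of 1.65. Counted against the two ends of the path, C7-C8 has covered 52% of the way to its product bond order, and at the transition state, C6-C7, N4-H3 and O3-H3 are about equally far along. The four forming and breaking bonds have made 34% of their change in bond order on average at the transition state. The bonds share a synchronicity of 0.82 at the transition state. Charge has shifted as well: partner A has given up 0.07 e of charge at the transition state, and partner B has taken up 0.07 e of charge at the transition state. There remains the position of the saddle point on the path: the blind forecast that the transition state would be early holds: the transition state is early.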